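`C/[N:6]=[N+:1](\C)[N-:4]c1ccc(F)cc1.FC(F)(F)[C:2]#[CH:3]`

Notes to self: one saddle point, many barriers. In the dipole one methyl group sits on N6, another sits on N1, and the fluorophenyl ring sits on N4. N1 carries the formal plus charge, N4 the formal minus, and N6 is doubly bonded to N1. In the alkyne the trifluoromethyl group sits on C2 and a hydrogen sits on C3. The step as drawn: `C/[N:6]=[N+:1](\C)[N-:4]c1ccc(F)cc1.FC(F)(F)[C:2]#[CH:3]>>C[N:6]1[N:1](C)[N:4](c2ccc(F)cc2)[CH:3]=[C:2]1C(F)(F)F`. As drawn, from left to right, this step is a 1,3-dipolar cycloaddition of an azimine to an alkyne. N6-C2 and N4-C3 are the two new bonds, C2-C3 drops to a double bond, and N6-N1 drops to a single bond.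

From the structures the forecaster pictured the azimine as a high-energy dipole with a weak, charge-separated nitrogen chain. It expected a barrier below that of a typical azide. The forecaster thought the electron-poor alkyne would bring the barrier down further. The forecaster reasoned that a triple bond and a charge-separated dipole would turn into two new sigma bonds and a neutral ring. It expected the two weak nitrogen-nitrogen bonds of the ring to give some of that energy back.

Convention for everything that comes next: unless something else is named, an energy here is an electronic energy at ωB97M-V/def2-TZVP on geometries from B3LYP-D3(BJ)/def2-SVP in the gas phase, and a barrier is counted from the separated molecules. The calculation finds a barrier in electronic energy above the separated molecules at ωB97M-V/def2-TZVP//B3LYP-D3(BJ)/def2-SVP in the gas phase that comes to 10.9 kcal/mol. On the height of the climb, the blind forecast of 12.0 kcal/mol for the barrier in electronic energy above the separated molecules at ωB97M-V/def2-TZVP//B3LYP-D3(BJ)/def2-SVP in the gas phase lies 1.1 kcal/mol over the calculated value and counts as a hit.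

Now the same saddle point in other kinds of energy. With zero-point energy included, the figure is a barrier in electronic energy with zero-point energy above the separated molecules at ωB97M-V/def2-TZVP//B3LYP-D3(BJ)/def2-SVP in the gas phase that comes to 11.8 kcal/mol. Enthalpy gives a barrier in enthalpy above the separated molecules at ωB97M-V/def2-TZVP//B3LYP-D3(BJ)/def2-SVP in the gas phase that comes to 11.3 kcal/mol. Moving on to free energy brings in a barrier in free energy (harmonic, 1 atm) above the separated molecules at ωB97M-V/def2-TZVP//B3LYP-D3(BJ)/def2-SVP in the gas phase that comes to 24.2 kcal/mol. The treatment of low modes after Grimme places each vibration's entropy between that of a harmonic oscillator and that of a free rotor, closer to the rotor the softer the vibration, while zero-point energy and enthalpy stay harmonic. That treatment gives a barrier in free energy (low modes after Grimme, 1 atm) above the separated molecules at ωB97M-V/def2-TZVP//B3LYP-D3(BJ)/def2-SVP in the gas phase that comes to 25.2 kcal/mol. Switching the standard state, the figure becomes a barrier in free energy (low modes after Grimme, 1 M) above the separated molecules at ωB97M-V/def2-TZVP//B3LYP-D3(BJ)/def2-SVP in the gas phase that comes to 23.3 kcal/mol.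

Next, the same geometries at other levels: the barrier in electronic energy above the separated molecules in the gas phase, always with the saddle point and the minima on both sides as optimised at B3LYP-D3(BJ)/def2-SVP, comes to 7.1 kcal/mol at B3LYP-D3(BJ)/def2-SVP, 12.1 kcal/mol at M06-2X/def2-TZVP, 9.3 kcal/mol at ωB97X-D/def2-SVP, 14.3 kcal/mol at ωB97X-D/def2-TZVP and 10.9 kcal/mol at ωB97M-V/def2-TZVP.

Solvent comes in last. For toluene, going from the gas phase to the SMD (solvation model based on density) continuum model of toluene at B3LYP-D3(BJ)/def2-SVP, in electronic energy, moves the barrier, counted from the separated molecules, by 0.6 kcal/mol, which counts as about the same. For acetonitrile, going from the gas phase to the SMD (solvation model based on density) continuum model of acetonitrile at B3LYP-D3(BJ)/def2-SVP, in electronic energy, raises the barrier, counted from the separated molecules, by 1.9 kcal/mol.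

Where the step leads is the remaining question. The two ends of the path give a reaction energy in electronic energy between the minima at the two ends of the path at ωB97M-V/def2-TZVP//B3LYP-D3(BJ)/def2-SVP in the gas phase that comes to -48.9 kcal/mol. The separate molecules give a reaction energy in electronic energy between the separate, relaxed molecules of the two sides at ωB97M-V/def2-TZVP//B3LYP-D3(BJ)/def2-SVP in the gas phase that comes to -62.7 kcal/mol. The blind forecast of -58.0 kcal/mol for the reaction energy in electronic energy between the separate, relaxed molecules of the two sides at ωB97M-V/def2-TZVP//B3LYP-D3(BJ)/def2-SVP in the gas phase lies 4.7 kcal/mol over the calculated value.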